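How large is the barrier? I turn to the drawing.

`S(c1ccc(cc1)NC(c1ccc(C(F)(F)F)cc1)=O)(=O)([N:7]1[CH2:4][CH2:1][CH:2]([N:6](CC)CC)[CH2:5][CH2:3]1)=O`

I trace the ring first. I start at C5 and go through C3, N7, C4 and C1 to C2, and C2 bonds back to C5. These atoms are the moving part. No bond forms or breaks: this is a piperidine ring leaving its chair. I take the atoms of that ring as my whole problem. The structures and energies are those of OrbMol v2, a neural network potential. Now I look at what hangs on the ring. N7 carries a sulfonyl group, and the sulfur holds a benzene ring. That benzene ring carries an amide, and the amide leads to a second benzene ring with a trifluoromethyl group. C2 carries N6, and N6 holds a pair of ethyl groups. In the chair, N6 on C2 is equatorial. Before I read any result, I set down the blind forecast.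

The forecaster began from the familiar climb of a saturated ring, from the chair through a half-chair-like crest to a twist-boat. The crest looked costly, as several ring torsions had to pass near eclipsing at once. The sulfonyl group was judged to flatten N7 and draw its lone pair toward sulfur, which softened the torsions about C3-N7 and C4-N7, left no axial hydrogen there to eclipse, and trimmed both the crest and the twist-boat a little. The arylsulfonyl group seemed to lie roughly in the mean ring plane, where it added little strain, though it might rotate as the ring distorted. The diethylamino group was expected to stay pseudo-equatorial and avoid a flagpole position across from N7, while its ethyl arms might brush the hydrogens on C1 and C5 at the crest and add a little. The amide and trifluoromethyl aryl tail was remote and was left as a spectator. The forecaster therefore committed to a barrier a little under that of the plain ring, with the twist-boat well above the chair.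

Now I turn to the calculation. The two minima are a chair and a boat-like form. Energies are gas-phase electronic energy, counted from the first minimum. The path climbs over a barrier of 9.8 kcal/mol. The path was followed from one initial conformer. On the barrier the forecaster offered 10.0 kcal/mol, which is 0.2 kcal/mol too high. I move on to the end of the path. The second minimum sits 7.4 kcal/mol above the first. For the end minus the start the guess stood at 5.0 kcal/mol, 2.4 kcal/mol too low. The boat-like form faces a barrier of 2.4 kcal/mol for the way back. The potential approximates ωB97M-V with def2-TZVPD. I check the geometry last. In the chair the angle sum at N7 is about 355°, at the top of the barrier 356°, in the boat-like form about 345°. The total pucker of the ring is 0.55 Å in the chair, 0.54 Å at the top of the barrier and 0.73 Å in the boat-like form. Other ways out of this chair, and the other chair, were not computed.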